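The bonds that have to be broken in `CCC[C:9]1=[C:7](C)[CH2:3][N:8]=[N:5][CH2:2]1>>CCC[C:9]([C:7](C)=[CH2:3])=[CH2:2].[N:8]#[N:5]` are C3-N8 and C2-N5; what has to be made are multiple bonds between atoms already joined, at C3-C7, C9-C2 and N5-N8. The step drawn here, read from left to right, is a retro-Diels-Alder loss of dinitrogen from a 3,6-dihydropyridazine to a diene. The reactant, `CCC[C:9]1=[C:7](C)[CH2:3][N:8]=[N:5][CH2:2]1`, is a six-membered ring of four carbon and two nitrogen atoms, and read round the ring its atoms run C9, C7, C3, N8, N5, C2. N5 and N8 are neighbours, joined by a double bond, and each has one ring carbon as its other partner: N8 is bonded to C3, N5 to C2. C3 and C2 are both methylene carbons, each bearing two hydrogens. The ring's carbon-carbon double bond lies between C7 and C9. C7 bears a methyl group and C9 an unbranched propyl chain, and neither of these two atoms bears a hydrogen. The two halves of the ring therefore differ as drawn: C3 is attached to the methyl-bearing carbon, C2 to the propyl-bearing one, and C3-N8 and C2-N5 are two distinct bonds. With both of them broken the ring is open, and N5 and N8 leave as dinitrogen, `N#N`, their bond now triple. C7-C9 drops to a single bond, while C3-C7 rises to a double bond and C9-C2 rises to a double bond. The organic product, `[CH2:3]=[C:7](C)[C:9](=[CH2:2])CCC`, is an open-chain diene with two methylene ends, its methyl group on C7 and its propyl chain on C9. Barriers from the reactant at its lowest located minimum, in electronic energy, in the gas phase, on geometries optimised at B3LYP-D3(BJ)/def2-SVP. At B3LYP-D3(BJ)/def2-SVP this step's barrier is 12.3 kcal/mol, at ωB97M-V/def2-TZVP 15.0 kcal/mol: a move by +2.7 kcal/mol. For that change the class's median is +3.3 kcal/mol over 326 steps computed alike; eight of ten lie between +2.5 kcal/mol and +4.4 kcal/mol; this step lies inside that span. For a next step of this class computed alike: add the class's median to the barrier at B3LYP-D3(BJ)/def2-SVP and allow for 1.1 kcal/mol: so near the sum came to the barrier at ωB97M-V/def2-TZVP in eight of ten or more of these steps. For this step too the sum came within the allowance: 15.6 kcal/mol, 0.6 kcal/mol from its barrier at ωB97M-V/def2-TZVP.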